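`C[Si](C)(C)[N:9]=[N+:8]=[N-:5].C[C:6](C=O)=[CH2:3]`

The question is this: in the cycloaddition of one azide to five alkenes that differ in a single group, which quantity changes from member to member along with the barrier?

The position that varies is C6, one of the two alkene carbons, and the groups tried there are formyl, methoxy, cyano, acetyl and methyl, in `C=C(C)C=O`, `C=C(C)OC`, `C=C(C)C#N`, `C=C(C)C(C)=O` and `C=C(C)C`. The partner in every member is the azide `C[Si](C)(C)N=[N+]=[N-]`.

All five members share one reaction, written here for the formyl member: `C[Si](C)(C)[N:9]=[N+:8]=[N-:5].C[C:6](C=O)=[CH2:3]>>C[Si](C)(C)[N:9]1[N:8]=[N:5][CH2:3][C@:6]1(C)C=O`. Two bonds form, N9-C6 and N5-C3, and no bond breaks as drawn. N9 is the azide nitrogen that carries the silicon, N5 is the terminal nitrogen at the other end of the chain, and N8 stands between them. C3 is the methylene end of the alkene. The orientation is the same in all five: the silicon-bearing nitrogen N9 bonds to the substituted carbon C6, and the terminal nitrogen N5 bonds to the methylene carbon C3. C6-C3 drops to a single bond, and N9-N8 drops to a single bond. At the transition state the reacting atoms N9, N8, N5, C3 and C6 form a ring of five atoms, and the drawn products, such as `C[C@:6]1(C=O)[CH2:3][N:5]=[N:8][N:9]1[Si](C)(C)C` and `CO[C@@:6]1(C)[CH2:3][N:5]=[N:8][N:9]1[Si](C)(C)C`, contain that ring with the silicon outside it on N9.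

What differs sits directly on C6, an atom that takes a new bond, and in the product it stands on the ring atom next to N9. C3 carries hydrogens alone in all five alkenes. C6 also carries a methyl group in all five. In the methyl member C6 carries two methyl groups, and they stay on that atom in its product `CC1(C)CN=NN1[Si](C)(C)C`.

As drawn, the members fall into two groups. In the first, a multiple bond stands directly beside the alkene. The formyl and acetyl groups join C6 through a carbon double-bonded to oxygen, and that carbon bears a hydrogen in the formyl member and a methyl group in the acetyl member. The cyano group joins C6 through a carbon triple-bonded to nitrogen. In the second group, the atom on C6 has no multiple bond. The methoxy group joins C6 through an oxygen that carries a methyl group, and the methyl member has a saturated carbon there.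

Three questions are open. How high is the barrier in each member? Does the division between the two groups appear in the numbers? Which other quantity changes along with the barrier?

For the energies that come now, barriers are counted from the separated molecules; unless something else is named they are given in electronic energy, in the gas phase, at ωB97M-V/def2-TZVP//B3LYP-D3(BJ)/def2-SVP.

Set the formyl member beside the methoxy member: the barrier in electronic energy above the separated molecules at ωB97M-V/def2-TZVP//B3LYP-D3(BJ)/def2-SVP in the gas phase for the methoxy member, 24.8 kcal/mol, is higher than that for the formyl member, 20.0 kcal/mol. The acetyl and methyl members form the second pair: the barrier in electronic energy above the separated molecules at ωB97M-V/def2-TZVP//B3LYP-D3(BJ)/def2-SVP in the gas phase for the acetyl member, 19.0 kcal/mol, is lower than that for the methyl member, 24.1 kcal/mol. The remaining group, cyano, comes with a 20.8 kcal/mol barrier in electronic energy above the separated molecules at ωB97M-V/def2-TZVP//B3LYP-D3(BJ)/def2-SVP in the gas phase for the cyano member. Across the five members the calculation spans a range of 5.8 kcal/mol between the lowest and the highest value of the barrier in electronic energy above the separated molecules at ωB97M-V/def2-TZVP//B3LYP-D3(BJ)/def2-SVP in the gas phase in the series.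

Each candidate quantity can now be taken in turn, beginning with the energy of the whole reaction. Over the five members, in rising order of the reaction energy in electronic energy between the separate, relaxed molecules of the two sides at ωB97M-V/def2-TZVP//B3LYP-D3(BJ)/def2-SVP in the gas phase: the methoxy member, -23.8 kcal/mol, and the methyl member, -23.3 kcal/mol, and the acetyl member, -23.2 kcal/mol, about the same; the formyl member, -21.4 kcal/mol, and the cyano member, -21.0 kcal/mol, about the same.

Does the reaction energy go along with the barrier here?

Among the five members, in four of the five pairs that differ in both, the lower barrier in electronic energy above the separated molecules at ωB97M-V/def2-TZVP//B3LYP-D3(BJ)/def2-SVP in the gas phase goes with the higher reaction energy between the separate, relaxed molecules of the two sides, in the other one with the lower; in two further pairs the barrier differs though the reaction energy does not.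

How far have the new bonds come at the transition state? In what comes now, bond orders are Wiberg bond orders in the IAO basis and charges are IAO charges, at B3LYP-D3(BJ)/def2-SVP.

Take the forming bond N5-C3, whose length can be read directly from each optimised structure: in rising order of the length of N5-C3 at the transition state: the formyl member, 1.96 Å, and the cyano member, 1.97 Å, and the acetyl member, 1.98 Å, about the same; the methoxy member, 2.05 Å, and the methyl member, 2.07 Å, about the same. The average progress of the two forming bonds is the next quantity. For the two members of the second group, the two forming bonds have made 37% of their change in bond order on average at the transition state of the methoxy member, and the two forming bonds have made 38% of their change in bond order on average at the transition state of the methyl member. In the same two members, the transition state of the methoxy member is early, and the transition state of the methyl member is early. Among the three members of the first group, the two forming bonds have made 41% of their change in bond order on average at the transition state of the formyl member, the two forming bonds have made 41% of their change in bond order on average at the transition state of the acetyl member and the two forming bonds have made 41% of their change in bond order on average at the transition state of the cyano member. For these three, the transition state of the formyl member is central, the transition state of the acetyl member is central and the transition state of the cyano member is central.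

How evenly do the two new bonds change? The optimised structures give a synchronicity of 0.90 at the transition state of the methyl member, a synchronicity of 0.85 at the transition state of the cyano member and a synchronicity of 0.84 at the transition state of the acetyl member. The remaining pair comes with a synchronicity of 0.83 at the transition state of the methoxy member and a synchronicity of 0.81 at the transition state of the formyl member.

The charges on the two alkene carbons remain. The varied group stands on C6, and C6 takes the new bond to N9. What charge does this carbon carry in each member? Read across the series, in rising order of the charge on C6 at the transition state: the cyano member, 0.00 e, and the formyl member, 0.00 e, and the acetyl member, 0.01 e, about the same; the methyl member, 0.08 e; the methoxy member, 0.25 e.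

Does the charge on C6 go along with the barrier here?

Among the five members, in every pair that differs in both, the lower barrier in electronic energy above the separated molecules at ωB97M-V/def2-TZVP//B3LYP-D3(BJ)/def2-SVP in the gas phase goes with the more negative charge on C6 at the transition state; in one further pair the barrier differs though that charge does not.

Now the methylene carbon C3, which takes the new bond to N5. At this end of the alkene, in rising order of the charge on C3 at the transition state: the methoxy member, -0.35 e; the methyl member, -0.30 e; the acetyl member, -0.27 e, and the cyano member, -0.26 e, and the formyl member, -0.26 e, about the same.

Does the charge on C3 go along with the barrier here?

Among the five members, in every pair that differs in both, the lower barrier in electronic energy above the separated molecules at ωB97M-V/def2-TZVP//B3LYP-D3(BJ)/def2-SVP in the gas phase goes with the less negative charge on C3 at the transition state; in one further pair the barrier differs though that charge does not.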